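Start with the groups at the reacting atoms, all read off `Clc1ccc([NH2+:3][BH3-:8])cc1.C[C:6](C(F)(F)F)=[O:4]>>Clc1ccc([NH:3][BH2:8])cc1.C[C@@H:6](C(F)(F)F)[OH:4]`. N3 bears a benzene ring with chlorine at the para position, plus H3, a second hydrogen and B8. B8 bears H8 and two other hydrogens. As drawn, N3 has a positive formal charge and B8 a negative one. In the other molecule, a ketone, C6 bears a methyl group and a trifluoromethyl group and is double-bonded to O4.

The step drawn here, read from left to right, is a transfer of two hydrogens from an amine borane to a carbonyl group.

The two hydrogens sit on neighbouring atoms of the amine borane, H3 on N3 and H8 on B8. They end up on the two atoms of the carbonyl group, the former H3 on O4 and the former H8 on C6. The pairing is nitrogen's hydrogen to oxygen, boron's hydrogen to carbon. Two bonds form and two break in the same step: H3-N3 breaks and H3-O4 forms, while B8-H8 breaks and H8-C6 forms. C6-O4 drops to a single bond. The ring, the chlorine, the methyl group, the trifluoromethyl group and the other hydrogens on N3 and B8 keep all their bonds.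

New in the products: N3 now bears one hydrogen, B8 bears two, and neither atom carries a formal charge as drawn. O4 is now a hydroxyl oxygen, and C6 is a stereocentre with four different groups, drawn as one configuration.

Counted from the complex of the two partners: electronic energies, gas phase, geometries from B3LYP-D3(BJ)/def2-SVP throughout. The two molecules first bind to a complex that lies 10.5 kcal/mol below them at M06-2X/def2-TZVP; the saddle point lies above that complex and 1.1 kcal/mol below the separated molecules: hence the barriers here count from the complex. This step's barrier reads 9.4 kcal/mol at M06-2X/def2-TZVP and 10.9 kcal/mol at ωB97M-V/def2-TZVP, a move by +1.5 kcal/mol. Over 155 steps of the class, computed alike, that change has a median of +2.3 kcal/mol; its middle eight tenths run from +1.7 kcal/mol to +2.9 kcal/mol: this step lies under the lower end of that span. What to allow for on a next step of this class computed alike: 0.6 kcal/mol around the barrier at M06-2X/def2-TZVP with the class's median added, as in eight of ten or more of these steps. On this step itself 9.4 kcal/mol with the median added gives 11.7 kcal/mol, 0.8 kcal/mol from the 10.9 kcal/mol at ωB97M-V/def2-TZVP: outside that allowance; with nothing added the two barriers lie 1.5 kcal/mol apart; this step is one of the 155 steps counted.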